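A: The forecaster could see the drawn structures, the list of bonds that change, the method and the medium. It could see no geometry of the saddle point and no energy. The reactant is `[H]/N=C\[C:5](C)(/[CH:7]=N/[H])[CH2:1][O:4]C`, and the products are `[H]/N=C\[C:5](C)=[CH2:1]` and `[H]/N=[CH:7]/[O:4]C`.

B: What must change between those drawings?

A: C7-O4 forms. C7-C5 breaks and O4-C1 breaks. C5-C1 rises to a double bond. The reacting atoms C5, C1, O4 and C7 make a ring of four atoms at the transition state.

B: How did the forecaster get from that ring to a barrier?

A: The forecaster reasoned that a four-membered arrangement of this kind is disfavoured by orbital symmetry, so it expected a high barrier. It thought that a lone pair on O4 could attack the imine carbon C7 and soften the cost. It also thought that the remaining imine group on C5 would conjugate with the developing double bond. The forecaster judged that these helps would leave the barrier in the range it thought usual for four-centre fragmentations.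

B: And the two breaking bonds?

A: The forecaster reasoned that the loss of the alkoxide-like group would come foremost, so it expected O4-C1 to be strongly stretched. It expected C7-C5 to be less broken, with C7 bridging towards the oxygen.

B: What look of the transition state did it commit to?

A: The forecaster thought that two elongated breaking bonds would be set against a new bond only partly formed, so it guessed a central transition state.

The RGD1 data set gives the saddle point and the energies: electronic energies at B3LYP-D3/TZVP in the gas phase, each side as the set optimised it, each molecule on its own. Ours, on the set's geometries, are the bond orders (Wiberg, IAO basis) and the IAO charges, at B3LYP-D3(BJ)/def2-SVP. The set assigned the saddle point to this reaction with a trained classifier, and it reports no path followed from it at a DFT level.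

B: Take the geometry of the four-atom ring, beginning with the bond from C7 to the quaternary carbon.

A: The optimised saddle point has a C7-C5 distance of 2.14 Å at the transition state. On that bond: the forecast of 1.90 Å for C7-C5 was 0.24 Å too short.

B: Now the ether bond.

A: There the structure shows an O4-C1 distance of 1.61 Å. The forecast of 2.10 Å for O4-C1 was 0.49 Å too long.

B: What of the new bond, and of the bond orders?

A: The saddle point has a C7-O4 distance of 1.58 Å, and the bond order of O4-C1 at the transition state, 0.67, is larger than that of C7-C5, 0.34. In shares of change, C7-O4 has made 61% of its change in bond order at the transition state, and C7-C5 has made 65% of its change in bond order. For the third bond, O4-C1 has made 32% of its change in bond order.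

B: And over all three?

A: On average the three forming and breaking bonds stand at 53% of their change in bond order. As to the place of the saddle point between the two sides: the blind forecast that the transition state would be central holds: the saddle point is central.

B: Then the energies. What separates the two sides?

A: The data set has a 3.7 kcal/mol reaction energy. For the way back there is a reverse barrier above the separate products that comes to 59.2 kcal/mol.

B: And forward?

A: The calculation gives a 62.9 kcal/mol barrier above the reactant. Set against this number, the blind forecast of 78.0 kcal/mol for the barrier was 15.1 kcal/mol too high.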